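`CS(=O)(=O)[C:6]([CH:1]=[CH2:2])=[CH2:9].FC(F)C[CH:7]=[O:3]`

The ring of six reacting atoms runs through C9, C6, C1, C2, O3 and C7 in the reaction `CS(=O)(=O)[C:6]([CH:1]=[CH2:2])=[CH2:9].FC(F)C[CH:7]=[O:3]>>CS(=O)(=O)[C:6]1=[CH:1][CH2:2][O:3][C@@H:7](CC(F)F)[CH2:9]1`. The step drawn here, read from left to right, is a hetero-Diels-Alder reaction of a diene with a heterodienophile. The four carbons C9, C6, C1 and C2 belong to one molecule, and C7 and O3 to the other. C9-C7 and C2-O3 are the two new bonds. C7-O3 drops to a single bond, C9-C6 drops to a single bond, C1-C2 drops to a single bond, and C6-C1 rises to a double bond. C6 carries the methylsulfonyl group and C7 carries the difluoroethyl chain, and both groups stay attached in the product. The saddle point between these two ends is exo.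

How high does that saddle point stand? Which kind of energy does such a height refer to, and from which zero is it counted? Does it stay the same number when the level of theory changes?

Unless the sentence names something else, read every energy as electronic energy at ωB97M-V/def2-TZVP on geometries from B3LYP-D3(BJ)/def2-SVP in the gas phase and every barrier as measured from the separated molecules. For this step the calculation finds a barrier of 23.3 kcal/mol above the separated molecules, in electronic energy at ωB97M-V/def2-TZVP//B3LYP-D3(BJ)/def2-SVP in the gas phase. The vibrational ground state enters next, with a barrier of 25.6 kcal/mol above the separated molecules, in electronic energy with zero-point energy at ωB97M-V/def2-TZVP//B3LYP-D3(BJ)/def2-SVP in the gas phase. The following entry in the series is a barrier of 24.6 kcal/mol above the separated molecules, in enthalpy at ωB97M-V/def2-TZVP//B3LYP-D3(BJ)/def2-SVP in the gas phase. With the full thermal terms in place, the step shows a barrier of 39.1 kcal/mol above the separated molecules, in free energy (harmonic, 1 atm) at ωB97M-V/def2-TZVP//B3LYP-D3(BJ)/def2-SVP in the gas phase. The treatment of low modes after Grimme places each vibration's entropy between that of a harmonic oscillator and that of a free rotor, closer to the rotor the softer the vibration, while zero-point energy and enthalpy stay harmonic. Applied to this step, that treatment yields a barrier of 40.0 kcal/mol above the separated molecules, in free energy (low modes after Grimme, 1 atm) at ωB97M-V/def2-TZVP//B3LYP-D3(BJ)/def2-SVP in the gas phase. The standard state remains as the last setting. Its change yields a barrier of 37.2 kcal/mol above the separated molecules, in free energy (harmonic, 1 M) at ωB97M-V/def2-TZVP//B3LYP-D3(BJ)/def2-SVP in the gas phase. The same change, with the low modes treated as above, yields a barrier of 38.1 kcal/mol above the separated molecules, in free energy (low modes after Grimme, 1 M) at ωB97M-V/def2-TZVP//B3LYP-D3(BJ)/def2-SVP in the gas phase.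

The geometries now stay fixed while the method of the single-point energy changes, and the barrier in electronic energy above the separated molecules in the gas phase, always with the saddle point and the minima on both sides as optimised at B3LYP-D3(BJ)/def2-SVP, comes to 15.8 kcal/mol at B3LYP-D3(BJ)/def2-SVP, 21.8 kcal/mol at M06-2X/6-311+G(d,p), 23.0 kcal/mol at ωB97X-D/6-311+G(d,p), 20.0 kcal/mol at ωB97X-D/def2-SVP and 23.3 kcal/mol at ωB97M-V/def2-TZVP. Each of these can be held against the level of the geometries themselves. In one comparison, going from B3LYP-D3(BJ)/def2-SVP to ωB97X-D/def2-SVP//B3LYP-D3(BJ)/def2-SVP, in electronic energy in the gas phase, raises the barrier, counted from the separated molecules, by 4.2 kcal/mol. In a second, going from B3LYP-D3(BJ)/def2-SVP to M06-2X/6-311+G(d,p)//B3LYP-D3(BJ)/def2-SVP, in electronic energy in the gas phase, raises the barrier, counted from the separated molecules, by 6.0 kcal/mol. In a third, going from B3LYP-D3(BJ)/def2-SVP to ωB97X-D/6-311+G(d,p)//B3LYP-D3(BJ)/def2-SVP, in electronic energy in the gas phase, raises the barrier, counted from the separated molecules, by 7.2 kcal/mol.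

Where does the step lead? It closes the ring of `CS(=O)(=O)C1=CCO[C@@H](CC(F)F)C1`. The path has a reaction energy of -23.0 kcal/mol between the minima at the two ends of the path, in electronic energy at B3LYP-D3(BJ)/def2-SVP in the gas phase. It also has a reaction energy of -26.9 kcal/mol between the minima at the two ends of the path, in electronic energy at ωB97M-V/def2-TZVP//B3LYP-D3(BJ)/def2-SVP in the gas phase.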